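`FC(F)(F)O[C:6]1=[C:2](C(F)(F)F)[C@H:7]2CC[C@@H:9]1[C:1]2=[O:3]>>[O+:3]#[C-:1].FC(F)(F)O[C:6]1=[CH:9]CC[CH:7]=[C:2]1C(F)(F)F`

`Fc1cccc([C:6]2=[C:2](C(F)(F)F)[C@@H:7]3CC[C@H:9]2[C:1]3=[O:3])c1>>[O+:3]#[C-:1].Fc1cccc([C:6]2=[CH:9]CC[CH:7]=[C:2]2C(F)(F)F)c1`

The two reactions drawn here belong to one class: read from left to right, each is a cheletropic loss of carbon monoxide from a cyclic ketone to a diene.

What stays the same in the trifluoromethoxy member and the 3-fluorophenyl member is the core. Each starting molecule is a bicyclic ketone: a six-membered carbon ring with a carbonyl bridge across it. The bridge carbon C1 carries O3 and is bonded to C7 and C9, and a chain of two methylene carbons also links C7 to C9. C6 and C2 are joined by the ring's one carbon-carbon double bond, and C2 carries a trifluoromethyl group in both members.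

The bonds that break are C9-C1 and C7-C1, the same two in both members. C1 leaves with O3 as carbon monoxide, and C1-O3 rises to a triple bond. In the ring, C9-C6 rises to a double bond, C2-C7 rises to a double bond, and C6-C2 drops to a single bond. The products of each member are carbon monoxide and a six-membered ring with two carbon-carbon double bonds, a diene.

The one change sits on C6. The trifluoromethoxy member has a trifluoromethoxy group there, bound through its oxygen; the 3-fluorophenyl member has a 3-fluorophenyl ring there, bound through a ring carbon. C6 is in neither breaking bond: it is the direct neighbour of C9, which is bonded to C1 in the ketone. The group stays on C6 in the diene, beside the trifluoromethyl group on C2.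

Both levels are asked on one set of geometries, optimised at B3LYP-D3(BJ)/def2-SVP; every barrier below is an electronic energy in the gas phase; a gap is called only where it is larger than 1.0 kcal/mol; either member's barrier starts from the reactant at its lowest located minimum.

For the trifluoromethoxy member the barrier at B3LYP-D3(BJ)/def2-SVP is 33.3 kcal/mol, for the 3-fluorophenyl member it is 35.4 kcal/mol; between the two lies a gap of 2.1 kcal/mol, the trifluoromethoxy member being the lower.

At ωB97M-V/def2-TZVP one finds a barrier of 35.7 kcal/mol for the trifluoromethoxy member and of 37.8 kcal/mol for the 3-fluorophenyl member: the two lie 2.1 kcal/mol apart, and the trifluoromethoxy member has the lower barrier.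

The trifluoromethoxy member's barrier moves by +2.4 kcal/mol from B3LYP-D3(BJ)/def2-SVP to ωB97M-V/def2-TZVP, the 3-fluorophenyl member's by +2.4 kcal/mol; the gap, the 3-fluorophenyl member's barrier less the trifluoromethoxy member's, stays at +2.1 kcal/mol: no move, to the tenth.

Among 320 counted pairs that 264 reactions of the class form, the median size of a barrier's move is 2.5 kcal/mol, that of a gap's move 0.4 kcal/mol; 0.8 kcal/mol or less holds for eight of ten gaps; 131 of the pairs have a gap that is called at B3LYP-D3(BJ)/def2-SVP: at ωB97M-V/def2-TZVP the order is kept in 107 of these, turned round in none and too close to call in 24; the count holds this pair too.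

Turning to a further pair of the class, the gap at B3LYP-D3(BJ)/def2-SVP carries over to ωB97M-V/def2-TZVP as it is, within 0.8 kcal/mol in eight cases of ten; a barrier by itself moves by 2.5 kcal/mol in the median, at least twice as far as a gap (0.4 kcal/mol); what is counted is how the change of level carries through a pair, not the error of either level.

Worked on this pair: a move of 0.0 kcal/mol, within the 0.8 kcal/mol that eight of ten keep; and the order stands: the lower barrier is the trifluoromethoxy member's at B3LYP-D3(BJ)/def2-SVP and at ωB97M-V/def2-TZVP.

How often such an estimate holds was counted on some computed cases of the class; for further cases it may hold less often.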